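Here is the step on the board: `COC(=O)c1ccc([C:6]2=[CH:3][C@@H:8]3O[C@H:2]2[CH:4]=[CH:1]3)cc1>>COC(=O)c1ccc(-[c:6]2[cH:3][cH:8]o[cH:2]2)cc1.[CH:1]#[CH:4]`. The step drawn here, read from left to right, is a retro-Diels-Alder loss of an alkyne from a 7-oxanorbornadiene to a furan.

Which bonds have to be made and which broken? C8-C1 breaks and C2-C4 breaks, and no bond forms between atoms that were apart. Every other change is a change of order between atoms that stay bonded.

Where do these atoms sit? Look at the reactant, `COC(=O)c1ccc([C:6]2=[CH:3][C@H:8]3[CH:1]=[CH:4][C@@H:2]2O3)cc1`. Its carbon skeleton is a six-membered ring, and one oxygen bridges two opposite atoms of that ring. Those two bridgehead atoms are C8 and C2; each bears one hydrogen and is bonded to the bridging oxygen. Two links of two carbons each join them. In one link, C3 is bonded to C8, C6 is bonded to C2, and a double bond joins C3 and C6. In the other link, C1 is bonded to C8, C4 is bonded to C2, and a double bond joins C1 and C4. C1, C3 and C4 each bear one hydrogen.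

What sits at C6? A benzene ring, which carries a methyl ester group at its para position. That is the one substituent on the skeleton.

What comes out? The two products are the furan `COC(=O)c1ccc(-[c:6]2[cH:3][cH:8]o[cH:2]2)cc1` and acetylene `[CH:1]#[CH:4]`. C4-C1 rises to a triple bond, and those two carbons, each with its hydrogen, make up the acetylene. In the new five-membered ring, the oxygen stays bonded to C8 and C2. C8-C3 and C6-C2 rise to double bonds, and C3-C6 drops to a single bond. The aryl group stays on C6.

Both barriers count from the reactant at its lowest located minimum, at B3LYP-D3(BJ)/def2-SVP in the gas phase, with geometries and harmonic frequencies of that level; in this class one molecule passes through the saddle point. The energy that vibrations keep at absolute zero, the zero-point energy, differs between starting point and saddle point: that difference is added. A correction of -3.2 kcal/mol leads from 36.9 kcal/mol in electronic energy to 33.7 kcal/mol with zero-point energy. Over 196 counted reactions of the class: a median of -2.9 kcal/mol, -3.4 kcal/mol to -2.3 kcal/mol for four in five. For a further reaction of the class: its electronic barrier less 2.9 kcal/mol, margin 0.6 kcal/mol: enough in at least four of five counted reactions. Here: 34.0 kcal/mol with the median correction, 33.7 kcal/mol by the calculation: 0.3 kcal/mol apart, inside the margin.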